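`CC1N[NH:9][CH:5]1[CH:2]=[C:8]=[O:4]`

Two bonds carry the change as drawn: N9-C8 forms and N9-C5 breaks. In the reactant `CC1N[NH:9][CH:5]1[CH:2]=[C:8]=[O:4]` the nitrogen N9 sits in a four-membered ring, bonded to C5, and C5 bears a side chain in which C2 is doubly bonded to C8 and C8 doubly bonded to O4. In the product `CC1N[NH:9][C:8](=[O:4])[CH:2]=[CH:5]1` N9 is bonded to the carbonyl carbon C8, so the small ring has opened and a six-membered ring has taken its place. Along the chain, C8-C2 drops to a single bond and C2-C5 rises to a double bond. At the transition state the reacting atoms form a ring of four atoms. How high is the barrier to this shift of nitrogen, and how long does a molecule wait to pass over it? For the energies, the level is ωB97M-V/def2-TZVP//B3LYP-D3(BJ)/def2-SVP in the gas phase and the energies are given in free energy (low modes after Grimme, 1 M), unless something else is named; a barrier is counted from the minimum at the reactant end of the path. The calculation finds a barrier of 30.6 kcal/mol in free energy (low modes after Grimme, 1 M) above the minimum at the reactant end of the path at ωB97M-V/def2-TZVP//B3LYP-D3(BJ)/def2-SVP in the gas phase. Two quantities translate such a barrier into time. The rate constant is what transition state theory gives for the barrier at one temperature, for the gas phase. The half-life is the time after which half of the starting molecules are left at that rate constant. For this rearrangement the theory returns an Eyring rate constant of 5.3 x 10^-7 s-1 at 353 K (80 °C), from the free energy (low modes after Grimme, 1 M) barrier carried to that temperature. That rate constant yields a half-life of 15.2 d at 353 K (80 °C), from the free energy (low modes after Grimme, 1 M) barrier carried to that temperature. Such a time is counted in days to weeks. One caution belongs with both numbers. None of these times is sharper than the barrier behind it, and a barrier at this level may be off by 3 to 5 kcal/mol, which at room temperature is a factor of about 160 to 4,600 in rate.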